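Question: for the addition of `[N-:6]=[N+:1]=[O:5]` to `C[C:2](C)=[CH:3]C=O`, what barrier and what reaction energy does each of the four levels of theory give when the structures are optimised at only one of them?

At the saddle point the reacting atoms O5, N1, N6, C3 and C2 form a ring of five atoms, and the aldehyde's carbonyl group there is s-cis to the reacting double bond C2-C3. The labelled reaction is `[N-:6]=[N+:1]=[O:5].C[C:2](C)=[CH:3]C=O>>C[C:2]1(C)[O:5][N:1]=[N:6][C@H:3]1C=O`. The three-atom partner `[N-:6]=[N+:1]=[O:5]` offers its two ends, O5 and N6, with N1 between them. The other partner, `C[C:2](C)=[CH:3]C=O`, offers the carbon-carbon double bond C2-C3; C2 carries two methyl groups and C3 carries the aldehyde group. Two bonds form: O5-C2 is a new bond, and N6-C3 is a new bond. C2-C3 drops to a single bond, and so does N1-O5. The product `C[C:2]1(C)[O:5][N:1]=[N:6][C@H:3]1C=O` is a single molecule in which O5 is attached to the dimethyl carbon and N6 to the carbon bearing the aldehyde group.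

How high is the saddle point above the two separate molecules, and where does the product lie against them? A convention comes before any energy: energies are given in electronic energy at B3LYP-D3(BJ)/def2-SVP in the gas phase, unless something else is named, and a barrier is counted from the separated molecules. The saddle point and the minima on both sides were optimised at B3LYP-D3(BJ)/def2-SVP, and every other level is a single point on those structures. For the geometry's own level the calculation finds a 24.4 kcal/mol barrier in electronic energy above the separated molecules at B3LYP-D3(BJ)/def2-SVP in the gas phase. The product side enters with a reaction energy in electronic energy between the separate, relaxed molecules of the two sides at B3LYP-D3(BJ)/def2-SVP in the gas phase that comes to -1.7 kcal/mol.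

What do the other levels return on the same structures? Take the one named with the same functional to begin with. Its result is a 28.0 kcal/mol barrier in electronic energy above the separated molecules at B3LYP/6-31G(d)//B3LYP-D3(BJ)/def2-SVP in the gas phase. Against the geometry's own level, in electronic energy in the gas phase, the change from B3LYP-D3(BJ)/def2-SVP to B3LYP/6-31G(d)//B3LYP-D3(BJ)/def2-SVP raises the barrier, counted from the separated molecules, by 3.6 kcal/mol. For the two sides of the step it has a reaction energy in electronic energy between the separate, relaxed molecules of the two sides at B3LYP/6-31G(d)//B3LYP-D3(BJ)/def2-SVP in the gas phase that comes to -0.6 kcal/mol.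

What does the next level in the list of names return? Here the saddle point stands at a 27.4 kcal/mol barrier in electronic energy above the separated molecules at M06-2X/6-311+G(d,p)//B3LYP-D3(BJ)/def2-SVP in the gas phase. As a shift, in electronic energy in the gas phase, the change from B3LYP-D3(BJ)/def2-SVP to M06-2X/6-311+G(d,p)//B3LYP-D3(BJ)/def2-SVP raises the barrier, counted from the separated molecules, by 3.0 kcal/mol. The product comes with a reaction energy in electronic energy between the separate, relaxed molecules of the two sides at M06-2X/6-311+G(d,p)//B3LYP-D3(BJ)/def2-SVP in the gas phase that comes to -10.4 kcal/mol.

One level remains. The single points yield a 28.5 kcal/mol barrier in electronic energy above the separated molecules at ωB97X-D/def2-SVP//B3LYP-D3(BJ)/def2-SVP in the gas phase. Its reaction energy appears as a reaction energy in electronic energy between the separate, relaxed molecules of the two sides at ωB97X-D/def2-SVP//B3LYP-D3(BJ)/def2-SVP in the gas phase that comes to -6.9 kcal/mol. Set beside the geometry's own level, in electronic energy in the gas phase, the change from B3LYP-D3(BJ)/def2-SVP to ωB97X-D/def2-SVP//B3LYP-D3(BJ)/def2-SVP raises the barrier, counted from the separated molecules, by 4.1 kcal/mol.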